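`N[CH:3](O)[NH:5][NH2:7]>>[H]/[N:7]=[NH+:5]\[C-:3](N)O.[H][H]`

As drawn, the reactant is one carbon atom carrying an amino group, a hydroxyl group, a hydrogen atom and a hydrazine chain of two nitrogen atoms. The products are dihydrogen and a fragment with a nitrogen-nitrogen double bond next to a carbon atom of formal negative charge. C3-H3 breaks, N7-H7 breaks, H7-H3 forms.

For the dihydrogen and the nitrogen-containing fragment, where the path ends, the product molecules lie side by side in one complex.

Atom by atom, the IAO charge, at B3LYP-D3(BJ)/def2-SVP, in e at the reactant end of the path, then at the transition state, then at the product end: C3 0.30, 0.34, 0.30; H3 0.07, -0.13, -0.05; H7 0.20, 0.04, 0.02; N7 -0.45, -0.47, -0.58; N5 -0.32, -0.14, -0.04.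

H3 is the hydrogen atom on the central carbon atom, the one that leaves in the dihydrogen molecule; the largest shift toward negative charge among the named atoms on the way to the transition state is H3's: 0.20 e.

N5 is the inner nitrogen atom of the hydrazine chain, bonded to the central carbon atom on one side and to the terminal nitrogen atom on the other, and it carries the formal positive charge in the product drawing; on the way to the transition state N5 has become more positive by 0.18 e: the largest such shift among the named atoms.

Once more in the order reactant end of the path, transition state, product end, the bonds that change have these Wiberg orders (IAO basis, at B3LYP-D3(BJ)/def2-SVP): H7-H3 0.01, 0.60, 0.96; C3-H3 0.90, 0.25, 0.01; N7-H7 0.92, 0.36, 0.03; C3-N5 0.98, 1.26, 1.42.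

Over the bonds that form or break (H7-H3, C3-H3 and N7-H7), and not over those that only change their order, the synchronicity at the transition state comes to 0.95; at 1 all of them would have gone through the same share of their change in bond order.

In the mode that belongs to the single imaginary frequency of 863i cm-1 at the transition state, N7-H7 has the largest share of the stretching of the three forming and breaking bonds: 43%.

The Wiberg orders of an atom's own changing bonds, summed at the reactant end of the path, then at the transition state, then at the product end: H3 (H7-H3 and C3-H3): 0.91, 0.85, 0.97, with a value at the transition state that is neither its lowest nor its highest by as much as 0.10.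

For the departure of dihydrogen from the carbon atom and the terminal nitrogen atom, the calculation gives a barrier of 67.6 kcal/mol in electronic energy above the minimum at the reactant end of the path at ωB97M-V/def2-TZVP//B3LYP-D3(BJ)/def2-SVP in the gas phase.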